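A methylene group sits at one end of the diazo unit, and a carbonyl group sits next to each carbon of the alkene, in the reaction `[CH2:5]=[N+:1]=[N-:4].CC(C)N1C(=O)[CH:9]=[CH:2]C1=O>>CC(C)N1C(=O)[C@@H:9]2[CH2:5][N:1]=[N:4][C@@H:2]2C1=O`. As drawn, from left to right, this step is a 1,3-dipolar cycloaddition of a diazo compound to an alkene. The diazo compound, `[CH2:5]=[N+:1]=[N-:4]`, is a chain of three heavy atoms: C5 bears two hydrogens and is double-bonded to N1, N1 carries the formal positive charge and is double-bonded to N4, and N4 is the terminal atom, with the formal negative charge. The two ends of this chain differ, one being carbon and the other nitrogen. The alkene, `CC(C)N1C(=O)[CH:9]=[CH:2]C1=O`, is a five-membered imide ring: the ring nitrogen carries an isopropyl group and is bonded to two carbonyl carbons, and these carbonyl carbons are linked through C9 and C2, the two atoms of the carbon-carbon double bond. C9 and C2 carry the same set of groups, a hydrogen and a carbonyl carbon, so the two ends of the double bond are equivalent as drawn. Two bonds form in this step: C5-C9 joins the methylene carbon to one alkene carbon, and N4-C2 joins the terminal nitrogen to the other. C5-N1 drops to a single bond, and C9-C2 drops to a single bond. N1-N4 is drawn as a double bond on both sides of the arrow. The isopropyl group and the two carbonyl groups take no part in the bond changes as drawn. The product holds a new ring of C5, N1, N4, C2 and C9, free of formal charges, which shares the C9-C2 bond with the imide ring. C5 is now a methylene group between N1 and C9, and C9 and C2 are now stereocentres, each bearing one hydrogen. Counted from the separated molecules; in this class two molecules meet at the saddle point; all at B3LYP-D3(BJ)/def2-SVP, geometries and harmonic frequencies too, as ideal gases at 298.15 K and 1 atm each. The Gibbs free energy of activation is the electronic barrier plus the changes in zero-point energy and thermal enthalpy, plus the entropy term, which is minus the temperature times the change in entropy. A correction of +13.4 kcal/mol leads from 4.5 kcal/mol in electronic energy to 17.9 kcal/mol in free energy. By itself the entropy term is +12.4 kcal/mol: two molecules that moved freely are one unit at the saddle point, and that motion is now vibration. Four in five of 641 counted reactions of the class show a correction from +13.4 kcal/mol to +15.5 kcal/mol, median +14.4 kcal/mol; here it lies at the lower end of that range. For a further reaction of the class: its electronic barrier plus 14.4 kcal/mol, margin 1.1 kcal/mol: enough in at least four of five counted reactions. Here: 4.5 kcal/mol plus 14.4 kcal/mol makes 18.9 kcal/mol, against 17.9 kcal/mol computed: 1.0 kcal/mol apart, inside the margin.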